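Study note on one step: `C[C:3](N)([OH:2])[CH:9](C)[C:7](C)(C)C>>C[C:3](N)([CH:9](C)[OH:2])[C:7](C)(C)C`.

The forecaster thought of a dyotropic rearrangement, in which the tert-butyl group and the hydroxyl group would swap carbons in one motion. Reading the drawing: C3 carries a methyl group, an amino group and the hydroxyl group with its oxygen O2, and C9 carries a methyl group and the tert-butyl group, whose central carbon is C7. C7-C9 and C3-O2 break, C3-C7 and C9-O2 form, and the reacting atoms make a ring of four atoms at the transition state.

The forecaster judged a bridged transition state of this kind to be costly because the carbon-carbon bond to a quaternary carbon would be strong and poorly polarizable. It reasoned that the tert-butyl group would have to pass through a three-centre, two-electron arrangement. The forecaster expected some relief from the amino group on C3, which should donate toward C3 as the carbon-oxygen bond stretched. The oxygen lone pairs should help hold the hydroxyl bridge. Even so, a double migration with no catalyst should stay costly.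

The forecaster pictured C7 roughly symmetric over the bond joining C3 and C9. Both C3-C7 and C7-C9 should be stretched well beyond a normal single bond, with the forming one slightly the longer because the amino-bearing end should tolerate a looser contact. The forecaster reasoned that reactant and product would be isomers of similar energy. It concluded that the transition state should lie near the midpoint of the path.

Now the calculation. The level is ωB97M-V/def2-TZVP//B3LYP-D3(BJ)/def2-SVP in the gas phase and the energies are given in electronic energy, unless something else is named; a barrier is counted from the minimum at the reactant end of the path.

How high is the climb? The calculation gives a barrier in electronic energy above the minimum at the reactant end of the path at ωB97M-V/def2-TZVP//B3LYP-D3(BJ)/def2-SVP in the gas phase that comes to 98.0 kcal/mol. The blind forecast of 58.0 kcal/mol for the barrier in electronic energy above the minimum at the reactant end of the path at ωB97M-V/def2-TZVP//B3LYP-D3(BJ)/def2-SVP in the gas phase was 40.0 kcal/mol too low. Between the two ends, the exchange comes with a reaction energy in electronic energy between the minima at the two ends of the path at ωB97M-V/def2-TZVP//B3LYP-D3(BJ)/def2-SVP in the gas phase that comes to 1.7 kcal/mol.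

Next, the geometry around C7. The new bond ends up as C3-C7 measuring 1.59 Å at the product end of the path, and the saddle point has C3-C7 measuring 2.54 Å at the transition state. The forecast of 2.15 Å for C3-C7 was 0.39 Å too short. For the old bond of C7, the path opens with C7-C9 measuring 1.57 Å at the reactant end of the path, and the saddle point has C7-C9 measuring 2.28 Å at the transition state. The forecast of 2.08 Å for C7-C9 was 0.20 Å too short. For the oxygen, the saddle point has C9-O2 measuring 2.02 Å and C3-O2 measuring 2.36 Å.

How far has each bond come at that point? By bond order is meant the Wiberg bond order in the IAO basis, by charge the IAO charge, at B3LYP-D3(BJ)/def2-SVP. Oxygen carries O2 with a charge of -0.56 e at the reactant end of the path, then O2 with a charge of -0.81 e at the transition state. On the carbon side, C3-C7 has covered 19% of the way to its product bond order, and C7-C9 has covered 66% of the way to its product bond order. On the oxygen side, C9-O2 has covered 32% of the way to its product bond order, and C3-O2 has covered 92% of the way to its product bond order. Along the path C3-O2 changes before C3-C7, and along the path C3-O2 changes before C9-O2. On average the four forming and breaking bonds stand at 52% of their change in bond order at the transition state. The blind forecast that the transition state would be central holds: the transition state is central.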